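We begin with what the forecaster could see: the two structures, the bonds marked as changing, the level, the medium and the question. Every number of the calculation was hidden from it: energies, lengths, bond orders. Here is the step on the board: `C1COC([c:5]2[cH:4][cH:9][cH:10][c:1]([O:6][CH2:13][CH:7]=[CH2:11])[cH:8]2)O1>>C1COC([C:5]2=[CH:8][C:1](=[O:6])[C@H:10]([CH2:11][CH:7]=[CH2:13])[CH:9]=[CH:4]2)O1`. The step drawn here, read from left to right, is a Claisen-type [3,3]-sigmatropic rearrangement of an allyl vinyl or allyl aryl ether, sulfide or amine.

Let us read the left side slowly. A benzene ring carries O6 on C1, and O6 holds the allyl chain through C13, with C7 and C11 running out to the terminal double bond. On C5 stands a five-membered ring with two oxygens, and C8 lies between C5 and C1. C10, the other neighbour of C1, carries a hydrogen. On the right, C10 holds that hydrogen and the allyl chain, now attached through C11. C1 is a carbonyl carbon, and the carbon ring holds two double bonds, C9-C4 and C5-C8. The drawn changes are plain: O6-C13 breaks and C10-C11 forms. C1-O6 rises to a double bond, C13-C7 rises to a double bond, and C7-C11 drops to a single bond.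

Now the forecaster's line of thought. It reasoned that the ring would give up its benzene character at the transition state. The forecaster argued that this cost would be the main source of the barrier. The forecaster judged the group on C5 too remote from C10 to move the barrier by any real amount, and it assumed that no other group would bias the step. It concluded that the barrier should fall in the range of unsubstituted allyl aryl ethers.

For the geometry, the forecaster expected a stretched saddle point. It pictured O6-C13 drawn out beyond a normal single bond, and it pictured C10-C11 still long. It thought that bond breaking would have come roughly as far as bond forming. It expected the ring to be partly changed and the carbonyl to be undeveloped. The forecaster concluded that the transition state would be central.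

Let us turn to the calculation and fix our terms with it: unless something else is named, an energy here is an electronic energy at ωB97M-V/def2-TZVP on geometries from B3LYP-D3(BJ)/def2-SVP in the gas phase and a barrier is counted from the reactant at its lowest located minimum. How high is the climb? The calculation gives a barrier of 40.6 kcal/mol in electronic energy above the reactant at its lowest located minimum at ωB97M-V/def2-TZVP//B3LYP-D3(BJ)/def2-SVP in the gas phase. The blind forecast of 32.0 kcal/mol for the barrier in electronic energy above the reactant at its lowest located minimum at ωB97M-V/def2-TZVP//B3LYP-D3(BJ)/def2-SVP in the gas phase came out 8.6 kcal/mol too low. Beyond the saddle point the step closes on a reaction energy of 8.7 kcal/mol in electronic energy between the reactant and the product, each at its lowest located minimum at ωB97M-V/def2-TZVP//B3LYP-D3(BJ)/def2-SVP in the gas phase.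

Let us look at the saddle point itself. Its six ring atoms, O6, C1, C10, C11, C7 and C13, lie roughly as in the chair form of cyclohexane. The ether bond starts from O6-C13 measuring 1.42 Å at the reactant end of the path, and the optimised structure has O6-C13 measuring 2.12 Å at the transition state. The forecast of 1.98 Å for O6-C13 came out 0.14 Å too short, which counts as a hit. The new carbon-carbon bond stands at C10-C11 measuring 2.20 Å. The forecast of 2.20 Å for C10-C11 came out exactly right, which counts as a hit. The path ends with C10-C11 measuring 1.57 Å at the product end of the path.

For the electrons we need one more convention: by bond order is meant the Wiberg bond order in the IAO basis, by charge the IAO charge, at B3LYP-D3(BJ)/def2-SVP. The two bonds marked in the drawing stand at C10-C11 with a bond order of 0.37 at the transition state and O6-C13 with a bond order of 0.29. Inside the ring of six atoms we also find C1-O6 with a bond order of 1.44 and C10-C1 with a bond order of 1.17. The allyl part carries C13-C7 with a bond order of 1.51 and C7-C11 with a bond order of 1.42. Going round the carbon ring from C10 we meet C10-C9 with a bond order of 1.26 and C9-C4 with a bond order of 1.59. Then come C4-C5 with a bond order of 1.25 and C5-C8 with a bond order of 1.57.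

Charges come next, each atom at both points of the path. The oxygen carries -0.33 e on O6 at the reactant end of the path and then -0.45 e on O6 at the transition state. The carbon at the other end of that bond carries -0.04 e on C13 at the reactant end of the path and then -0.15 e on C13 at the transition state. At the ring end of the forming bond we see -0.17 e on C10 at the reactant end of the path and then -0.16 e on C10 at the transition state. At its allyl end we see -0.28 e on C11 at the reactant end of the path and then -0.20 e on C11 at the transition state.

Now the sequence along the path. Along the path the bonds change in one stage, and along the path O6-C13 changes before C10-C11. O6-C13 is further along than C10-C11 at the transition state, with a synchronicity of 0.73 at the transition state. How far have the bonds come at the saddle point? O6-C13 has made 69% of its change in bond order at the transition state, and C10-C11 has made 39% of its change in bond order. Bond breaking has thus come further than bond forming, whereas the forecaster had expected the two to be roughly level. The two forming and breaking bonds have made 54% of their change in bond order on average. The blind forecast that the transition state would be central holds: the saddle point is central.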